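I keep seeing several numbers quoted as the barrier of one saddle point, so which one is the barrier of this step?

Start with the bonds: in `CCC(=O)c1cccc([C:4]#[N+:1][S-:9])c1.[CH:5]#[CH:2]>>CCC(=O)c1cccc(-[c:4]2[n:1][s:9][cH:2][cH:5]2)c1`, C4-C5 and S9-C2 are the two that form. Look at where those atoms sit. On the left, C4 is triply bonded to N1, N1 is joined to S9, and the formal charges stand on N1 and S9. C5 and C2 are the two ends of the alkyne. Neither C4-N1 nor C5-C2 is cut: both stay inside the new ring. The product carries a five-membered ring of three carbons, one nitrogen and one sulfur. The ketone side chain and its benzene ring take no part in the drawn change.

As drawn, from left to right, this step is a 1,3-dipolar cycloaddition of a nitrile sulfide to an alkyne.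

Your question splits into three. From which point is the climb counted? What happens to the figure when the energy method changes on the same geometries? What does a continuum medium do to it?

Let us fix the convention: what follows is electronic energy at ωB97M-V/def2-TZVP on geometries from B3LYP-D3(BJ)/def2-SVP in the gas phase wherever nothing else is named, with each barrier counted from the separated molecules. The calculation finds a barrier of 11.4 kcal/mol in electronic energy above the separated molecules at ωB97M-V/def2-TZVP//B3LYP-D3(BJ)/def2-SVP in the gas phase.

The two partners can also settle into a complex, and that minimum is a starting point of its own. Counted from there, the same saddle point carries a barrier of 15.6 kcal/mol in electronic energy above the complex of the two partners at ωB97M-V/def2-TZVP//B3LYP-D3(BJ)/def2-SVP in the gas phase. How far apart do the two zeros lie with the method that made the geometries? Counted from the complex of the two partners the barrier in electronic energy at B3LYP-D3(BJ)/def2-SVP in the gas phase is 6.0 kcal/mol higher than counted from the separated molecules. One caution: in a basis of this size each partner borrows the other's basis functions once the two are close, which lowers the complex and the transition state by a few kcal/mol against the separated molecules (basis-set superposition).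

Now hold the geometries still and change only the energy method. With the saddle point and the minima on both sides kept as optimised at B3LYP-D3(BJ)/def2-SVP, the barrier in electronic energy above the separated molecules in the gas phase comes to 7.6 kcal/mol at B3LYP-D3(BJ)/def2-SVP, 6.9 kcal/mol at B3LYP-D3(BJ)/6-31G(d), 13.0 kcal/mol at M06-2X/def2-TZVP, 12.6 kcal/mol at ωB97X-D/def2-TZVP and 11.4 kcal/mol at ωB97M-V/def2-TZVP. Each of these can be read against the method that made the geometries. In electronic energy in the gas phase, the change from B3LYP-D3(BJ)/def2-SVP to B3LYP-D3(BJ)/6-31G(d)//B3LYP-D3(BJ)/def2-SVP moves the barrier, counted from the separated molecules, by 0.7 kcal/mol, which counts as about the same. Next, in electronic energy in the gas phase, the change from B3LYP-D3(BJ)/def2-SVP to M06-2X/def2-TZVP//B3LYP-D3(BJ)/def2-SVP raises the barrier, counted from the separated molecules, by 5.4 kcal/mol. Then, in electronic energy in the gas phase, the change from B3LYP-D3(BJ)/def2-SVP to ωB97X-D/def2-TZVP//B3LYP-D3(BJ)/def2-SVP raises the barrier, counted from the separated molecules, by 5.0 kcal/mol.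

Last comes the medium, and the calculation tries two solvents with two continuum models each. For acetonitrile, going from the gas phase to a conductor-like polarizable continuum model of acetonitrile at B3LYP-D3(BJ)/def2-SVP, in electronic energy, raises the barrier, counted from the separated molecules, by 2.4 kcal/mol; beside it, going from the gas phase to the SMD (solvation model based on density) continuum model of acetonitrile at B3LYP-D3(BJ)/def2-SVP, in electronic energy, raises the barrier, counted from the separated molecules, by 2.2 kcal/mol. For toluene, going from the gas phase to a conductor-like polarizable continuum model of toluene at B3LYP-D3(BJ)/def2-SVP, in electronic energy, raises the barrier, counted from the separated molecules, by 1.3 kcal/mol; beside it, going from the gas phase to the SMD (solvation model based on density) continuum model of toluene at B3LYP-D3(BJ)/def2-SVP, in electronic energy, raises the barrier, counted from the separated molecules, by 1.5 kcal/mol.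

Where does the step lead once the ring is closed?

The step has a -84.2 kcal/mol reaction energy in electronic energy between the minima at the two ends of the path at ωB97M-V/def2-TZVP//B3LYP-D3(BJ)/def2-SVP in the gas phase. The path also shows a -76.4 kcal/mol reaction energy in electronic energy between the minima at the two ends of the path at B3LYP-D3(BJ)/def2-SVP in the gas phase.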